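Which bonds are made and broken in the step `C[C:8](C)([S@@+:3](c1ccco1)[CH2-:6])[CH3:5]>>c1coc([S:3][CH3:6])c1.C[C:8](C)=[CH2:5]`, and what is each molecule on its two sides? The bond H5-C6 forms, and the bonds H5-C5 and C8-S3 break. The step drawn here, read from left to right, is an alpha',beta elimination of a free sulfonium ylide over five centres, the ylide carbon taking the beta hydrogen, giving an alkene and a sulfide. The reactant `[CH2-:6][S@+:3](c1ccco1)[C:8](C)(C)[CH3:5]` is one net neutral molecule with two formal charges: plus on S3 and minus on C6, the methylene carbon of the ylide. S3 is a stereocentre as drawn, bearing C6, a furan ring joined through the ring carbon next to the oxygen, and a tert-butyl group joined through C8. C8 is the quaternary carbon of that group, carrying C5 and two further methyl groups. C5 is a methyl carbon, and H5 is one of its three hydrogens. C6 bears two hydrogens on the reactant side, and with H5 it is a methyl carbon on the product side. The product side consists of two neutral molecules. In the sulfide `[CH3:6][S:3]c1ccco1`, S3 is an uncharged two-coordinate sulfur and no longer a stereocentre. In the alkene `[CH2:5]=[C:8](C)C`, C5-C8 rises to a double bond, with C5 as a methylene end bearing two hydrogens and C8 bearing the two methyl groups. Everything here is at B3LYP-D3(BJ)/def2-SVP in the gas phase, the geometries and harmonic frequencies too; in this class one molecule becomes two; for both reaction energies the reactant side's energy is taken off the product side's: a difference between the separate, relaxed molecules of the two sides; 298.15 K, every species an ideal gas at 1 atm. For this step the calculation gives a reaction energy of -32.8 kcal/mol in electronic energy and of -46.4 kcal/mol in free energy: its correction is -13.6 kcal/mol. -12.9 kcal/mol is the entropy term by itself: splitting one molecule into two trades vibration for translation and rotation; the rest of the correction, -0.7 kcal/mol, is zero-point energy and thermal enthalpy. Leaving the class aside and counting all 8,144 computed steps in which one molecule becomes two, none larger than 24 non-hydrogen atoms, -15.1 kcal/mol is the median correction, and from -17.1 kcal/mol to -13.3 kcal/mol lie four in five; without a class to go by, the estimate is the electronic reaction energy less 15.1 kcal/mol, give or take 2.0 kcal/mol. The margin is too narrow for some kinds of splitting, though, which take off about 18 kcal/mol. Within the class, over 50 counted steps, the correction has its median at -12.9 kcal/mol; -13.6 kcal/mol to -11.8 kcal/mol holds four of five; the step told here stands at the lower end of that range. To estimate the reaction energy in free energy of a further step of this class, take 12.9 kcal/mol off its electronic reaction energy and allow 1.1 kcal/mol, as far as that range reaches from the median; both margins are on the correction between the two kinds of energy, neither on the level's own error. For this step the count of molecules alone leads to -47.9 kcal/mol, the calculation to -46.4 kcal/mol: a gap of 1.5 kcal/mol, inside the count's margin of 2.0 kcal/mol. The class's rule, worked likewise: -32.8 kcal/mol less 12.9 kcal/mol gives -45.7 kcal/mol, 0.7 kcal/mol from the computed -46.4 kcal/mol, inside the class's margin of 1.1 kcal/mol; here the class's rule comes nearer.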